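The bonds to be made and broken can be read from the labels of the reaction: `C[c:11]1[n:8][n:4][cH:7][n:9][n:1]1.CC/[CH:6]=[CH:5]/[N+](=O)[O-]>>CC[C@@H:6]1[C@H:7]2[N:4]=[N:8][C@:11](C)([N:1]=[N:9]2)[C@H:5]1[N+](=O)[O-]`. As drawn, from left to right, this step is a Diels-Alder reaction of an azine with an alkene. Two bonds form, C11-C5 and C7-C6, and every other bond that changes keeps its two atoms joined and changes its order. The azine is a tetrazine, a six-membered ring of C11, N8, N4, C7, N9 and N1 with four nitrogens and two carbons. A pair of nitrogens separates the two ring carbons on each side, N8 and N4 on one and N1 and N9 on the other. C11 carries a methyl group and C7 a hydrogen. The alkene partner has a trans double bond between C5 and C6. C5 bears the nitro group and a hydrogen, and C6 bears an ethyl group and a hydrogen. C11-C5 joins the methyl-bearing ring carbon to the nitro-bearing alkene carbon, and C7-C6 joins the ring carbon with the hydrogen to the ethyl-bearing alkene carbon. In the same step C5-C6 drops to a single bond. Each of the four ring bonds at the two carbons, C11-N1, C11-N8, N9-C7 and N4-C7, drops to a single bond. N1-N9 rises to a double bond, and so does N8-N4. Nothing leaves: the product holds every atom of both partners. It is a bicycle with C11 and C7 as bridgeheads, linked by three two-atom bridges: N8-N4, N1-N9 and C5-C6. Geometries from B3LYP-D3(BJ)/def2-SVP; on them electronic energies in the gas phase, barriers from the separated molecules. The barrier of this step: 17.0 kcal/mol at M06-2X/def2-TZVP; 17.0 kcal/mol at ωB97M-V/def2-TZVP; the move, 0.0 kcal/mol. For that change the class's median is +0.3 kcal/mol over 221 steps computed alike; eight of ten lie between -0.1 kcal/mol and +0.6 kcal/mol; this step lies inside that span. A small median move, +0.3 kcal/mol: on a next step of this class computed alike allow for 0.4 kcal/mol around the barrier at M06-2X/def2-TZVP with the median added: so near the sum came to the barrier at ωB97M-V/def2-TZVP in eight of ten or more of these steps. Held against this step: the sum, 17.3 kcal/mol, lies 0.3 kcal/mol from the barrier at ωB97M-V/def2-TZVP, 17.0 kcal/mol: inside the allowance.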